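Let us start with what the forecaster could see, and what it could not. It had the two structures in front of it, the bonds that change, the level and the medium, and it had no number of the calculation. We put the same drawing on the board: `Brc1ccc[c:8]([N:9]=[N+:5]=[N-:2])[n:3]1>>Brc1ccc[c:8]2[n:9][n:5][n:2][n:3]12`. The step drawn here, read from left to right, is an azide-tetrazole ring closure.

On the left we read a six-membered ring with one nitrogen in it. That nitrogen is N3. Its neighbour C8 carries a chain of three nitrogens, N9, N5 and N2, and the ring carbon on the other side of N3 carries bromine. The formal charges sit on the chain, plus on N5 and minus on N2. On the right the drawing shows a five-membered ring with four nitrogens, fused to the six-membered one. N3-N2 is the new bond, the only one drawn as forming.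

The forecaster pictured the chain on C8 bending over to N3, with the lone pair of N3 attacking N2. It reasoned that the cost of the climb should lie in the bending of the azide and in the loss of its delocalization. It also thought that the pyridine ring should give up a share of its own stabilisation before the fused ring pays anything back. The forecaster assumed that the bromine on the carbon beside N3 would weaken the lone pair of N3 and would nudge the barrier upward. From these thoughts the forecaster guessed one figure for the barrier. It expected N3-N2 at the top of the path to lie between the long separation in the bent azide and the short single bond of the ring. The forecaster reasoned that the azide would already have bent a good deal while the new bond would still be long. It concluded that the transition state should stand in the middle of the path.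

Now we turn to the calculation. The optimised structure at the top of the path has a single imaginary frequency of 301i cm-1. Next comes the height of the climb, and first the convention: energies are given in electronic energy at ωB97M-V/def2-TZVP//B3LYP-D3(BJ)/def2-SVP in the gas phase, unless something else is named, and a barrier is counted from the reactant at its lowest located minimum. Keeping the geometries and trying several methods on them, with the saddle point and the minima on both sides kept as optimised at B3LYP-D3(BJ)/def2-SVP, the barrier in electronic energy above the reactant at its lowest located minimum in the gas phase comes to 22.7 kcal/mol at B3LYP-D3(BJ)/def2-SVP, 20.7 kcal/mol at B3LYP/6-31G(d), 19.9 kcal/mol at B3LYP-D3(BJ)/6-31G(d), 21.7 kcal/mol at PBE0-D3(BJ)/def2-TZVP and 21.7 kcal/mol at ωB97M-V/def2-TZVP. Concerning the height, the blind forecast of 24.0 kcal/mol for the barrier in electronic energy above the reactant at its lowest located minimum at ωB97M-V/def2-TZVP//B3LYP-D3(BJ)/def2-SVP in the gas phase lies 2.3 kcal/mol over the calculated value. The balance between the two sides of the step is a reaction energy in electronic energy between the separate, relaxed molecules of the two sides at ωB97M-V/def2-TZVP//B3LYP-D3(BJ)/def2-SVP in the gas phase that comes to 0.7 kcal/mol.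

Now the continuum models. Going from the gas phase to the SMD (solvation model based on density) continuum model of toluene at B3LYP-D3(BJ)/def2-SVP, in electronic energy, lowers the barrier, counted from the reactant at its lowest located minimum, by 1.1 kcal/mol. Going from the gas phase to the SMD (solvation model based on density) continuum model of acetonitrile at B3LYP-D3(BJ)/def2-SVP, in electronic energy, lowers the barrier, counted from the reactant at its lowest located minimum, by 1.8 kcal/mol.

Back on the board we take up the new bond, where the path holds an N3-N2 distance of 1.35 Å at the product end of the path and an N3-N2 distance of 1.93 Å at the transition state. The forecast of 2.00 Å for N3-N2 is 0.07 Å longer than the calculated value and counts as a hit.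

To read the electrons we need one more convention: the charges are IAO charges and the bond orders are of Wiberg's kind, in the IAO basis, at B3LYP-D3(BJ)/def2-SVP. The three bonds on our list appear as N3-N2 with a bond order of 0.48 at the transition state, C8-N9 with a bond order of 1.20 and N5-N2 with a bond order of 2.07. The ring nitrogen carries -0.31 e on N3 at the reactant end of the path and -0.17 e on N3 at the transition state. The end of the chain has -0.12 e on N2 at the reactant end of the path and -0.06 e on N2 at the transition state.

How far has the new bond come? N3-N2 has made 39% of its change in bond order. Along the path the bonds change in one stage. The blind forecast that the transition state would be central does not hold: the transition state is early.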